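Let us put the two aldehydes on the board side by side: `[CH2:2]=[C:9](Br)[CH:4]=[O:3]` and `[CH2:2]=[C:9]([CH:4]=[O:3])CC`. Each has a methylene end, C2, a central carbon, C9, and an aldehyde carbon, C4, with its oxygen, O3. The one thing we have changed is the group on C9: a bromine in the bromo member, an ethyl group in the ethyl member. The partner in both cases is cyclopropene, `[CH:1]1=[CH:8]C1`, and we call its two alkene carbons C1 and C8. With the labels in place, the bromo member reads `Br[C:9](=[CH2:2])[CH:4]=[O:3].C1[CH:8]=[CH:1]1>>Br[C:9]1=[CH:4][O:3][C@H:1]2C[C@H:8]2[CH2:2]1`.

Now we mark what has to happen. C2-C8 forms and O3-C1 forms. C2-C9 drops to a single bond, C4-O3 drops to a single bond, C8-C1 drops to a single bond, and C9-C4 rises to a double bond. The reacting atoms make a ring of six atoms at the transition state, and the path we are looking at is endo. C9 itself takes on no new partner. It is bonded to C2, which does, and to C4.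

From these structures the forecaster reasoned that a bromine on C9 would pull electron density away and lower the acceptor orbital of the heterodiene. It expected the electron-rich cyclopropene to donate better into that orbital. An ethyl group on C9 should be a mild donor, and it should raise that orbital and slow the addition. The forecaster concluded that the bromo member would have the lower barrier, and it guessed a definite size for the gap between the two.

Unless something else is named, an energy here is an electronic energy at ωB97M-V/def2-TZVP on geometries from B3LYP-D3(BJ)/def2-SVP in the gas phase, and a barrier is counted from the separated molecules. The blind forecast that the bromo member would have the lower barrier holds: the barrier in electronic energy above the separated molecules at ωB97M-V/def2-TZVP//B3LYP-D3(BJ)/def2-SVP in the gas phase for the bromo member, 10.9 kcal/mol, is lower than that for the ethyl member, 14.5 kcal/mol. On the size of the gap, the blind forecast of 2.5 kcal/mol for the gap by which the bromo member would lie below the other, both barriers taken in electronic energy above the separated molecules at ωB97M-V/def2-TZVP//B3LYP-D3(BJ)/def2-SVP in the gas phase, came out 1.1 kcal/mol too small, which counts as a hit. Side by side on the board, the barrier in electronic energy above the separated molecules at ωB97M-V/def2-TZVP//B3LYP-D3(BJ)/def2-SVP in the gas phase of the bromo member lies 3.6 kcal/mol below that of the ethyl member.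

Now we turn to the transition states, one bond at a time. The group stands on C9, and C9 is bonded to C2. The bond to ask about next is C2-C8, then O3-C1, the one that closes at the oxygen end. By bond order is meant the Wiberg bond order in the IAO basis, at B3LYP-D3(BJ)/def2-SVP. The two members are about the same in the C2-C8 distance, the O3-C1 distance, the share of its change in bond order that C2-C8 has made and the share of its change in bond order that O3-C1 has made, all at the transition state.

Within each member we can still set the two new bonds against each other: at the transition state of the bromo member, C2-C8 is further along than O3-C1, and at the transition state of the ethyl member, O3-C1 is less advanced than C2-C8. Placing both saddle points on the path, the transition state is early in both members.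

The step ends in `BrC1=CO[C@H]2C[C@H]2C1` and `CCC1=CO[C@H]2C[C@H]2C1`, each with a six-membered ring fused to a three-membered one. For these two end points, the reaction energy in electronic energy between the separate, relaxed molecules of the two sides at ωB97M-V/def2-TZVP//B3LYP-D3(BJ)/def2-SVP in the gas phase for the ethyl member, -53.3 kcal/mol, is higher than that for the bromo member, -56.7 kcal/mol. Finally we go back to the barriers on the geometries' own footing, where the barrier in electronic energy above the separated molecules at B3LYP-D3(BJ)/def2-SVP in the gas phase for the bromo member, 4.4 kcal/mol, is lower than that for the ethyl member, 8.3 kcal/mol.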